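Which bonds have to be made and broken in `C[N+:4](C)([O-:2])[C@H:5]1CC[CH2:6]1>>C[N:4](C)[OH:2].C1C[CH:6]=[CH:5]1`, and how high is the barrier of this step?

The step drawn here, read from left to right, is a Cope elimination.

H6-O2 has to form, and H6-C6 and C5-N4 have to break, while C6-C5 rises to a double bond. The reactant is a tertiary amine oxide. Its nitrogen, N4, carries a formal positive charge and holds four single bonds: two to methyl groups, one to O2 and one to C5. O2 is bonded to N4 alone and carries the formal negative charge. C5 is a carbon of a four-membered ring, and it bears one hydrogen beside N4 and its two ring neighbours. C6 is one of those ring neighbours, a methylene carbon bearing H6 and one further hydrogen. The remaining two ring carbons are methylene groups as well, and their bonds stay as drawn. The atom that receives H6 is O2, and the atom that gives it up, C6, is bonded to C5, the carbon that loses its nitrogen. Along the bonds, the path from O2 to H6 runs through N4, C5 and C6.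

The products are two neutral molecules. In the hydroxylamine, O2 now bears the former H6, and N4, its formal charge gone, bears O2 and the two methyl groups. In cyclobutene the four-membered ring is intact, and its new double bond joins C5 and C6, each of which now bears one hydrogen.

Counted from the reactant at its lowest located minimum: electronic energies, gas phase, geometries from B3LYP-D3(BJ)/def2-SVP throughout.

This step's barrier is 35.4 kcal/mol at M06-2X/def2-TZVP and 34.6 kcal/mol at ωB97M-V/def2-TZVP: it moves by -0.8 kcal/mol.

For that change the class's median is -0.7 kcal/mol over 58 steps computed alike; eight of ten lie between -1.0 kcal/mol and 0.0 kcal/mol; this step lies inside that span.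

The barrier at M06-2X/def2-TZVP with the class's median added came within 0.7 kcal/mol of the barrier at ωB97M-V/def2-TZVP in eight of ten or more of these steps: allow for as much on a next step of the class.

On this step itself 35.4 kcal/mol with the median added gives 34.7 kcal/mol, 0.1 kcal/mol from the 34.6 kcal/mol at ωB97M-V/def2-TZVP: within that allowance.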